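The bonds to be made in `COc1ccc([C:6]#[N+:1][N-:7]C)cc1.OC[C:5]#[CH:9]>>COc1ccc(-[c:6]2[n:1][n:7](C)[cH:9][c:5]2CO)cc1` are C6-C5 and N7-C9. As drawn, from left to right, this step is a 1,3-dipolar cycloaddition of a nitrile imine to an alkyne. Read from the drawing, the left-hand partner holds a chain of three atoms, C6, N1 and N7: C6 carries the benzene ring with its methoxy group, N7 carries a methyl group, and the formal charges stand on N1 (plus) and N7 (minus). In the other partner, C9 bears a hydrogen and C5 bears the hydroxymethyl group. Joining C6 to C5 and N7 to C9 closes a ring of five atoms, C6, N1, N7, C9 and C5, and all three substituents stay attached to it. C6-N1 and C5-C9 are drawn triple on the left and stand as ring bonds on the right.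

How high is the saddle point between the two partners and this ring? Does that height stay put when the kind of energy changes, and when the level of theory changes? And where does the path end?

What follows is electronic energy at ωB97M-V/def2-TZVP on geometries from B3LYP-D3(BJ)/def2-SVP in the gas phase wherever nothing else is named, with each barrier counted from the complex of the two partners. For this step, the calculation finds a barrier in electronic energy above the complex of the two partners at ωB97M-V/def2-TZVP//B3LYP-D3(BJ)/def2-SVP in the gas phase that comes to 9.3 kcal/mol. Zero-point energy is the next term to enter, and with it the saddle point stands at a barrier in electronic energy with zero-point energy above the complex of the two partners at ωB97M-V/def2-TZVP//B3LYP-D3(BJ)/def2-SVP in the gas phase that comes to 9.5 kcal/mol. The enthalpy of activation is the enthalpy of the transition state minus that of the starting point, with the thermal energy of motion counted beside the electronic and zero-point energies. Enthalpy then gives a barrier in enthalpy above the complex of the two partners at ωB97M-V/def2-TZVP//B3LYP-D3(BJ)/def2-SVP in the gas phase that comes to 8.5 kcal/mol. Free energy, taken with the harmonic treatment, gives a barrier in free energy (harmonic, 1 atm) above the complex of the two partners at ωB97M-V/def2-TZVP//B3LYP-D3(BJ)/def2-SVP in the gas phase that comes to 12.5 kcal/mol. Going from electronic energy to free energy (harmonic, 1 atm) at B3LYP-D3(BJ)/def2-SVP in the gas phase raises the barrier, counted from the complex of the two partners, by 3.2 kcal/mol. The treatment of the low modes is the next choice, and it leads to a barrier in free energy (low modes after Grimme, 1 atm) above the complex of the two partners at ωB97M-V/def2-TZVP//B3LYP-D3(BJ)/def2-SVP in the gas phase that comes to 11.0 kcal/mol. Going from electronic energy to free energy (low modes after Grimme, 1 atm) at B3LYP-D3(BJ)/def2-SVP in the gas phase raises the barrier, counted from the complex of the two partners, by 1.7 kcal/mol. The standard state is the last choice on this line, and the harmonic treatment then comes with a barrier in free energy (harmonic, 1 M) above the complex of the two partners at ωB97M-V/def2-TZVP//B3LYP-D3(BJ)/def2-SVP in the gas phase that comes to 12.5 kcal/mol. With the low modes treated, the result is a barrier in free energy (low modes after Grimme, 1 M) above the complex of the two partners at ωB97M-V/def2-TZVP//B3LYP-D3(BJ)/def2-SVP in the gas phase that comes to 11.0 kcal/mol.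

Now the same saddle point and the same minima go to other levels. With the saddle point and the minima on both sides kept as optimised at B3LYP-D3(BJ)/def2-SVP, the barrier in electronic energy above the complex of the two partners in the gas phase comes to 7.2 kcal/mol at B3LYP-D3(BJ)/def2-SVP, 9.1 kcal/mol at M06-2X/6-31G(d), 9.5 kcal/mol at ωB97X-D/def2-SVP and 9.3 kcal/mol at ωB97M-V/def2-TZVP. Taking the geometry's own level as the reference, in electronic energy in the gas phase, the change from B3LYP-D3(BJ)/def2-SVP to M06-2X/6-31G(d)//B3LYP-D3(BJ)/def2-SVP raises the barrier, counted from the complex of the two partners, by 1.9 kcal/mol. Likewise, in electronic energy in the gas phase, the change from B3LYP-D3(BJ)/def2-SVP to ωB97X-D/def2-SVP//B3LYP-D3(BJ)/def2-SVP raises the barrier, counted from the complex of the two partners, by 2.3 kcal/mol.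

The path ends at the ring. The step has a reaction energy of -107.1 kcal/mol in electronic energy between the minima at the two ends of the path at B3LYP-D3(BJ)/def2-SVP in the gas phase. The step shows a reaction energy of -109.7 kcal/mol in electronic energy between the minima at the two ends of the path at ωB97M-V/def2-TZVP//B3LYP-D3(BJ)/def2-SVP in the gas phase.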